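`[CH:8]#[N+:9][CH2-:2].COC[C:7]#[CH:6]>>COC[C:7]1=[CH:6][CH:8]=[N:9][CH2:2]1`

`[CH:8]#[N+:9][CH2-:2].CCO[C:7]#[CH:6]>>CCO[C:7]1=[CH:6][CH:8]=[N:9][CH2:2]1`

As drawn, from left to right, either reaction is a 1,3-dipolar cycloaddition of a nitrile ylide to an alkyne.

One thing changes between the two drawings: the group on C7 of the alkyne. In the methoxymethyl member, C7 carries a methylene carbon, which leads through an oxygen to a methyl group. In the ethoxy member, C7 carries an oxygen directly, and that oxygen bears an ethyl group. The changed group therefore sits on an atom that takes up a new bond. The other alkyne carbon, C6, bears one hydrogen in both. The nitrile ylide is the same in both members: C8 bears one hydrogen, N9 has the formal positive charge, and the methylene carbon C2 has the formal negative charge. In both members, C8-C6 forms and C2-C7 forms. No bond breaks as drawn. C6-C7 and C8-N9 each drop to a double bond. Each product is a neutral five-membered ring holding one nitrogen, with one carbon-carbon and one carbon-nitrogen double bond.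

One set of geometries, from the gas phase, serves both media; the numbers compared are electronic energies at B3LYP-D3(BJ)/def2-SVP; both members' barriers are counted from the separated molecules; gaps of 1.0 kcal/mol or less are left uncalled.

The methoxymethyl member's barrier stands at 5.4 kcal/mol and the ethoxy member's at 7.3 kcal/mol in the gas phase: the two lie 1.9 kcal/mol apart, and the methoxymethyl member has the lower barrier.

In a conductor-like polarizable continuum model of toluene one finds a barrier of 6.3 kcal/mol for the methoxymethyl member and of 8.7 kcal/mol for the ethoxy member; the gap is 2.4 kcal/mol, and the lower barrier is the methoxymethyl member's.

The barriers move by +0.9 kcal/mol for the methoxymethyl member and by +1.4 kcal/mol for the ethoxy member between the gas phase and the conductor-like model of toluene: the gap (the ethoxy member's barrier less the methoxymethyl member's) goes from +1.9 kcal/mol to +2.4 kcal/mol and so moves by 0.5 kcal/mol.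

Over 242 counted pairs, made of 245 reactions of this class, the median size of a barrier's move is 1.0 kcal/mol, that of a gap's move 0.2 kcal/mol; 0.5 kcal/mol or less is the move of eight gaps in ten; of the 167 pairs whose gap is called in the gas phase, the order in the conductor-like model of toluene is the same in 159, the reverse in none and too close to call in 8; this pair is one of those counted.

Turning to a further pair of the class, take the gap in the gas phase as the estimate of the gap in the conductor-like model of toluene, usually to within 0.5 kcal/mol; against a gap's 0.2 kcal/mol, a barrier's own median move is 1.0 kcal/mol: twice as much or more; these numbers leave aside how near the continuum model comes to the truth.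

Here the gap moves by 0.5 kcal/mol, which is within the allowance of 0.5 kcal/mol; the pair's order holds: the methoxymethyl member has the lower barrier in the gas phase and in the conductor-like model of toluene.

How often such an estimate holds was counted on some computed cases of the class; for further cases it may hold less often.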